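I start with what is drawn. The azide is `C=C[N:6]=[N+:3]=[N-:4]`. A vinyl group sits directly on N6. N3 stands in the middle of the chain and carries the formal plus charge. N4 is the free end, with the formal minus charge and no substituent. The alkyne is `C1COC(C[C:8]#[CH:2])O1`. C2 is the terminal carbon and carries only its hydrogen. C8 carries a methylene arm, and that arm ends in a five-membered ring with two oxygens.

Now the fork. I see two ways to join these ends. In the reaction `C=C[N:6]=[N+:3]=[N-:4].C1COC(C[C:8]#[CH:2])O1>>C=C[n:6]1[n:3][n:4][cH:2][c:8]1CC1OCCO1`, N6-C8 and N4-C2 form. I call this the substituted carbon at substituted nitrogen path, and its product is `C=C[n:6]1[n:3][n:4][cH:2][c:8]1CC1OCCO1`. The other way joins the same atoms crosswise: N6-C2 and N4-C8 form. This is the substituted carbon at terminal nitrogen path, and its product is `C=Cn1cc(CC2OCCO2)nn1`. The two products are isomers, and each has a five-membered ring.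

Which way should it go from the structures alone? The forecaster reasoned that the vinyl group would draw some electron density from N6. It mistook N6 for the electrophilic end and N4 for the nucleophilic end, though in an azide the substituted nitrogen is the nucleophilic end and the terminal nitrogen is the electrophilic one. On the alkyne, the arm was thought to be a weak donor. The forecaster expected C2 to be the nucleophilic carbon and C8 to be the accepting one. On that mistaken view of the azide, the forecaster judged that the best match would pair N4 with C8 and N6 with C2. The forecaster expected that the vinyl group and the arm would get in each other's way if N6 met C8. The forecaster expected that the substituted carbon at terminal nitrogen path would have the lower barrier, and it guessed a value for the gap.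

The setting, unless another is named: electronic energy, ωB97M-V/def2-TZVP//B3LYP-D3(BJ)/def2-SVP, the gas phase, with a barrier measured from the separated molecules. The blind forecast that the substituted carbon at terminal nitrogen path would have the lower barrier does not hold: the barrier in electronic energy above the separated molecules at ωB97M-V/def2-TZVP//B3LYP-D3(BJ)/def2-SVP in the gas phase on the substituted carbon at terminal nitrogen path, 21.0 kcal/mol, is higher than that on the substituted carbon at substituted nitrogen path, 19.1 kcal/mol. On the size of the gap, the blind forecast of 1.3 kcal/mol for the gap by which the substituted carbon at terminal nitrogen path would lie below the other, both barriers taken in electronic energy above the separated molecules at ωB97M-V/def2-TZVP//B3LYP-D3(BJ)/def2-SVP in the gas phase, came out 3.2 kcal/mol too large.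

I go to the saddle points now. Bond orders are Wiberg bond orders in the IAO basis and charges are IAO charges, at B3LYP-D3(BJ)/def2-SVP. I take the substituted carbon at substituted nitrogen path. N4-C2 at the transition state of the substituted carbon at substituted nitrogen path, 2.12 Å, is shorter than N6-C8, 2.27 Å. Then I turn to the substituted carbon at terminal nitrogen path. N6-C2 at the transition state of the substituted carbon at terminal nitrogen path, 2.22 Å, is longer than N4-C8, 2.16 Å. Its two new bonds can also be set against each other for progress: at the transition state of the substituted carbon at terminal nitrogen path, N4-C8 and N6-C2 are about equally far along. Where do these saddle points stand along the way from reactants to product? The transition state is early in both paths.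

I commit to the comparison of the paths here. The substituted carbon at substituted nitrogen path is favoured over the substituted carbon at terminal nitrogen path, of the paths computed. In numbers, the barrier in electronic energy above the separated molecules at ωB97M-V/def2-TZVP//B3LYP-D3(BJ)/def2-SVP in the gas phase of the substituted carbon at terminal nitrogen path lies 1.9 kcal/mol above that of the substituted carbon at substituted nitrogen path.

What differs at the two saddle points? I start with the nitrogen ends. The two paths are about the same in the charge on N6 and the charge on N4, all at the transition state. I move to the alkyne carbons. On the substituted carbon at substituted nitrogen path I find C8 with a charge of 0.01 e at the transition state of the substituted carbon at substituted nitrogen path and C2 with a charge of -0.22 e. On the substituted carbon at terminal nitrogen path I find C2 with a charge of -0.18 e at the transition state of the substituted carbon at terminal nitrogen path and C8 with a charge of -0.03 e.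

I check the two products next. The first one comes with a reaction energy of -74.3 kcal/mol in electronic energy between the separate, relaxed molecules of the two sides at ωB97M-V/def2-TZVP//B3LYP-D3(BJ)/def2-SVP in the gas phase on the substituted carbon at substituted nitrogen path. The second one comes with a reaction energy of -73.3 kcal/mol in electronic energy between the separate, relaxed molecules of the two sides at ωB97M-V/def2-TZVP//B3LYP-D3(BJ)/def2-SVP in the gas phase on the substituted carbon at terminal nitrogen path.

Last, I look at the same two saddle points once again, with the energies from the geometry's own method. The barrier in electronic energy above the separated molecules at B3LYP-D3(BJ)/def2-SVP in the gas phase on the substituted carbon at terminal nitrogen path, 14.9 kcal/mol, is higher than that on the substituted carbon at substituted nitrogen path, 11.5 kcal/mol.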